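`CC[CH:3]=[N+:6]=[N-:4].CC[C:7](C)=[S:2]`

An ethyl group sits on C3, the carbon end of the diazo compound `CC[CH:3]=[N+:6]=[N-:4]`, and this carbon also bears one hydrogen. Next to C3 stands N6, which carries the formal positive charge, and beyond it the terminal N4, which carries the formal negative charge. In the thiocarbonyl partner `CC[C:7](C)=[S:2]`, a methyl group and an ethyl group sit on C7, which is doubly bonded to the terminal sulfur S2. The product side is one molecule, `CC[C@H:3]1[N:6]=[N:4][C@:7](C)(CC)[S:2]1`. The step drawn here, read from left to right, is a 1,3-dipolar cycloaddition of a diazo compound to a thiocarbonyl group. The product is a five-membered ring of C3, N6, N4, C7 and S2, and the formal charges on N6 and N4 are absent from it. Two bonds are new on the product side: C3-S2 joins the diazo carbon to the sulfur, and N4-C7 joins the terminal nitrogen to the thiocarbonyl carbon. No pair of atoms bonded on the reactant side is parted on the product side. What is gone is one bond from each of two drawn double bonds: C3-N6 drops to a single bond, and S2-C7 drops to a single bond. Neither C3 nor C7 is a stereocentre in the reactants; in the product both are, and the drawing gives each a defined configuration. The level is B3LYP-D3(BJ)/def2-SVP in the gas phase, for geometries and harmonic frequencies too; a reaction energy here is the product side's energy less the reactant side's, taken between the separate, relaxed molecules of the two sides; in this class two molecules become one. The electronic reaction energy of this step, -34.7 kcal/mol, becomes -30.4 kcal/mol with zero-point energy: the correction amounts to +4.3 kcal/mol. Zero-point energy is what vibrations hold even at absolute zero; two molecules end as one, so free motion has turned into further vibrations, and the product side holds more zero-point energy. Over all 22,029 computed steps in which two molecules become one, whatever their class, none larger than 28 non-hydrogen atoms, the median of the corrections is +4.5 kcal/mol and four in five fall between +3.4 kcal/mol and +5.6 kcal/mol; where no class is known, add 4.5 kcal/mol to the electronic reaction energy and keep a margin of 1.1 kcal/mol. That margin comes from the classes counted, most of them cycloadditions, and holds less often outside them. In this class by itself 71 steps are counted: a median correction of +4.0 kcal/mol, with four in five from +3.4 kcal/mol to +4.7 kcal/mol; this step lies inside that range. On a further step of the class the estimate of the reaction energy with zero-point energy is its electronic reaction energy plus 4.0 kcal/mol, give or take 0.7 kcal/mol, that range's farthest reach from its median; both margins are on the correction between the two kinds of energy, neither on the level's own error. This step by the coarser rule: -30.2 kcal/mol, against -30.4 kcal/mol from the calculation, a gap of 0.2 kcal/mol, inside that rule's margin of 1.1 kcal/mol. The class's rule yields -34.7 kcal/mol plus 4.0 kcal/mol, that is -30.7 kcal/mol, and leaves 0.3 kcal/mol to the computed -30.4 kcal/mol: inside the class's margin of 0.7 kcal/mol; on this step the rule by the count of molecules is the closer of the two.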